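In `Cl[B-:3](Cl)([CH2:9][CH:2]=[CH2:8])[N+:4](C1OCCO1)=[CH2:6]>>Cl[B:3](Cl)[N:4](C1OCCO1)[CH2:6][CH2:8][CH:2]=[CH2:9]`, C8-C6 forms. C9-B3 breaks. As drawn, from left to right, this step is a transfer of the allyl group from boron to the imine carbon within the adduct of an allylborane with an imine, over a ring of six, giving an aminoborane. In the reactant `[CH2:8]=[CH:2][CH2:9][B-:3](Cl)(Cl)[N+:4](=[CH2:6])C1OCCO1`, B3 carries two chlorines, C9 of the allyl group and N4, and it bears a formal negative charge. N4 bears the formal positive charge and has three neighbours: B3, the methylene carbon C6 through a double bond, and the carbon of a five-membered ring that stands between that ring's two oxygens. The allyl group runs from C9, a methylene carbon, through C2 to the methylene end C8, with the double bond between C2 and C8. In the product `[CH2:9]=[CH:2][CH2:8][CH2:6][N:4]([B:3](Cl)Cl)C1OCCO1`, C8-C2 drops to a single bond, C2-C9 rises to a double bond, and N4-C6 drops to a single bond. C9 is now a methylene end, and C6 and C8 form a two-carbon link between N4 and C2. Both formal charges are gone, and B3 now has three neighbours. No structure was relaxed in a solvent model: each such model acts on the gas-phase geometries as they are; barriers are told in electronic energy, at B3LYP-D3(BJ)/def2-SVP; as its zero a barrier has the reactant at its lowest located minimum. In the gas phase this step's barrier is 10.7 kcal/mol; in a conductor-like polarizable continuum model of acetonitrile it is 13.4 kcal/mol; the shift with the change of medium is +2.7 kcal/mol. Looking at all 81 counted steps of this class, the same change of medium shifts the barrier by +2.1 kcal/mol in the median, and by +0.9 kcal/mol to +3.2 kcal/mol in eight of ten; this step is one of the counted; it lies within that span. Turning to a further step of this class, add 2.1 kcal/mol to the value in the gas phase, and the result estimates that step's barrier in the conductor-like model of acetonitrile; that estimate has a margin of 1.2 kcal/mol, the span's greatest distance from the median; the margin speaks of the shift alone and leaves open whether the continuum model is right; more than half of the median shift is margin here (1.2 kcal/mol of 2.1 kcal/mol): the direction carries to a further step, the size much less so. For the step at hand, 10.7 kcal/mol plus 2.1 kcal/mol gives 12.8 kcal/mol; the barrier computed in the conductor-like model of acetonitrile is 13.4 kcal/mol; the gap, 0.6 kcal/mol, lies inside the margin; without the 2.1 kcal/mol of the rule the gap is 2.7 kcal/mol. This step's numbers are for its boat transition state.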